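We begin with what sits on the reacting atoms, and we take the 2-chlorophenyl member as our drawing: `C[N+:4](C)(C)[N-:2][C:6](=[O:7])[c:5]1ccccc1Cl`. N2 carries a formal negative charge and is bonded to N4, which carries a formal positive charge and three methyl groups. C6 is the carbonyl carbon, double-bonded to O7, with N2 on one side and the ring carbon C5 on the other. That aryl ring on C6 is the one thing that differs across the five members on our board.

Now we write the change as drawn: `C[N+:4](C)(C)[N-:2][C:6](=[O:7])[c:5]1ccccc1Cl>>C[N:4](C)C.Clc1cccc[c:5]1[N:2]=[C:6]=[O:7]`. C5-N2 forms, C5-C6 breaks and N2-N4 breaks. The aryl carbon moves from C6 to N2 in the same step, and trimethylamine leaves. C6-N2 rises to a double bond in the isocyanate on the right. The same bonds are on the list for every member.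

What differs is where the ring carries its substituents relative to C5. The 2-chlorophenyl member has one chlorine on a ring carbon next to C5. The 4-nitrophenyl member has a nitro group on the ring carbon opposite C5. The pentafluorophenyl member has fluorine on all five remaining ring carbons, both neighbours of C5 and the opposite carbon included. The 3-(trifluoromethyl)phenyl and 3-chlorophenyl members each have one group two ring bonds away from C5, a trifluoromethyl group in one and a chlorine in the other. As drawn, we can sort them three ways: a halogen next to C5 in the 2-chlorophenyl and pentafluorophenyl members, a group opposite C5 in the 4-nitrophenyl and pentafluorophenyl members, and a meta group alone in the remaining two.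

What might the structures alone suggest about the barriers? The forecaster pictured the aryl group bridging C6 and N2 and carrying a share of the positive character as the amine departed. It reasoned that the barrier would fall when the ring could support positive charge at C5 and would rise when the ring was electron-poor. The forecaster expected that the ortho chlorine would twist the ring out of conjugation with the carbonyl and that the 2-chlorophenyl member would have the lowest barrier. The 3-chlorophenyl member should come next, with moderate inductive withdrawal from the meta position. The 3-(trifluoromethyl)phenyl member should sit somewhat higher, with a stronger withdrawer at that same position. The forecaster expected that the 4-nitrophenyl member would be clearly higher again, with a strong acceptor para to C5 opposing the positive character there. The forecaster judged that the pentafluorophenyl member would be highest, with the pull of five fluorines making it the poorest migrator.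

Time to bring in the energies. What follows is electronic energy at ωB97M-V/def2-TZVP on geometries from B3LYP-D3(BJ)/def2-SVP in the gas phase wherever nothing else is named, with each barrier counted from the minimum at the reactant end of the path.

Now the barriers. The blind forecast that the barriers would rise in the order the 2-chlorophenyl member, the 3-chlorophenyl member, the 3-(trifluoromethyl)phenyl member, the 4-nitrophenyl member and the pentafluorophenyl member does not hold: in rising order of the barrier in electronic energy above the minimum at the reactant end of the path at ωB97M-V/def2-TZVP//B3LYP-D3(BJ)/def2-SVP in the gas phase: the 2-chlorophenyl member, 34.9 kcal/mol; the pentafluorophenyl member, 37.9 kcal/mol; the 3-chlorophenyl member, 39.8 kcal/mol, and the 3-(trifluoromethyl)phenyl member, 40.1 kcal/mol, about the same; the 4-nitrophenyl member, 41.2 kcal/mol. The calculation spans a range of 6.3 kcal/mol between the lowest and the highest value of the barrier in electronic energy above the minimum at the reactant end of the path at ωB97M-V/def2-TZVP//B3LYP-D3(BJ)/def2-SVP in the gas phase in the series.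

Which other quantity shifts from member to member? We take the reaction energy. In the calculation, in rising order of the reaction energy in electronic energy between the minima at the two ends of the path at ωB97M-V/def2-TZVP//B3LYP-D3(BJ)/def2-SVP in the gas phase: the 2-chlorophenyl member, -27.8 kcal/mol; the 3-chlorophenyl member, -22.0 kcal/mol, and the 3-(trifluoromethyl)phenyl member, -21.9 kcal/mol, and the pentafluorophenyl member, -21.6 kcal/mol, and the 4-nitrophenyl member, -21.2 kcal/mol, about the same.

Now the geometry at the saddle point, one ring at a time, with the three bonds of our list. We start from our first drawing, with lengths of 1.86 Å for C5-N2 and 1.65 Å for C5-C6 and 2.16 Å for N2-N4 at the transition state of the 2-chlorophenyl member. Beside it we write lengths of 1.87 Å for C5-N2 and 1.67 Å for C5-C6 and 2.16 Å for N2-N4 at the transition state of the 4-nitrophenyl member. The fluorinated ring gets its own line, with lengths of 1.83 Å for C5-N2 and 1.66 Å for C5-C6 and 2.16 Å for N2-N4 at the transition state of the pentafluorophenyl member. The meta pair completes the column, with lengths of 1.88 Å for C5-N2 and 1.66 Å for C5-C6 and 2.17 Å for N2-N4 at the transition state of the 3-(trifluoromethyl)phenyl member and lengths of 1.88 Å for C5-N2 and 1.66 Å for C5-C6 and 2.17 Å for N2-N4 at the transition state of the 3-chlorophenyl member.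

We want a second ruler for the same saddle point. The bond orders are of Wiberg's kind, in the IAO basis, at B3LYP-D3(BJ)/def2-SVP. On that ruler, the transition state is central in all five members.

We go back to the drawing we began with, where N2-N4 has made 72% of its change in bond order at the transition state of the 2-chlorophenyl member, and C5-N2 has made 36% of its change in bond order. At the transition state of the 2-chlorophenyl member, N2-N4 is further along than C5-C6. For the fluorinated ring we write three entries: C5-N2 has made 39% of its change in bond order at the transition state of the pentafluorophenyl member, C5-C6 has made 37% of its change in bond order, and N2-N4 has made 72% of its change in bond order. Over on the meta pair, N2-N4 has made 73% of its change in bond order at the transition state of the 3-(trifluoromethyl)phenyl member, and N2-N4 has made 73% of its change in bond order at the transition state of the 3-chlorophenyl member. We finish at the nitro ring, where C5-N2 has made 36% of its change in bond order at the transition state of the 4-nitrophenyl member, and C5-C6 has made 40% of its change in bond order. C5-C6 and C5-N2 are about equally far along at the transition state of the 4-nitrophenyl member, and at the transition state of the 4-nitrophenyl member, N2-N4 is further along than C5-C6.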